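A: The bond to make in `CC(=O)OCc1ccc[c:6]([N:4]=[N+:2]=[N-:5])[n:7]1>>CC(=O)OCc1ccc[c:6]2[n:4][n:2][n:5][n:7]12` is N7-N5, and as drawn no bond has to be broken.

B: Place those two atoms for me.

A: N7 is the nitrogen of the six-membered ring. C6 is its neighbour in that ring and carries the azide chain, which runs N4, N2, N5, so N5 is the terminal nitrogen of the chain. In the reactant N7 and N5 share no bond.

B: And on the right of the arrow?

A: The chain is joined back onto the ring nitrogen, and C6, N4, N2, N5 and N7 now stand in one ring. The drawn product has a five-membered ring fused to the six-membered one. The ester side chain is the same on both sides. The step drawn here, read from left to right, is an azide-tetrazole ring closure.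

B: What of C6-N4 and N2-N5, then?

A: Each is a bond on both sides of the arrow. Here the bond orders are of Wiberg's kind, in the IAO basis. By that count the calculation has both changing in the same step as N7-N5.

B: Then there are three bonds to follow along the path. Where on it does the transition state lie, how high is it, and in how many stages do the bonds change?

A: Let us put the energies on one footing: the level is B3LYP-D3(BJ)/def2-SVP in the gas phase and the energies are given in electronic energy, unless something else is named; a barrier is counted from the minimum at the reactant end of the path. The bond to look at near the top of the climb is N7-N5. At 49% of the stretch of the path in which the bonds change the electronic energy at B3LYP-D3(BJ)/def2-SVP in the gas phase is 20.6 kcal/mol above the minimum at the reactant end of the path, with N7-N5 at 1.96 Å (bond order 0.47).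

B: And the saddle point itself, where does it stand on that stretch?

A: The transition state lies at 48% of the stretch of the path in which the bonds change.

B: How high is it?

A: The calculation finds a barrier in electronic energy above the minimum at the reactant end of the path at B3LYP-D3(BJ)/def2-SVP in the gas phase that comes to 20.6 kcal/mol. Beside it stands a barrier in electronic energy above the minimum at the reactant end of the path at ωB97M-V/def2-TZVP//B3LYP-D3(BJ)/def2-SVP in the gas phase that comes to 19.8 kcal/mol.

B: Where does that put the transition state between the two ends?

A: Judged by how far the bond changes have come, the transition state is early.

B: And the bonds, how many stages do they take?

A: Along the path the bonds change in one stage.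

B: At which point does N7-N5 reach the middle of its change?

A: N7-N5 reaches half of its change at 60% of the stretch of the path in which the bonds change.

B: What remains to look at toward the far end of the stretch?

A: The new bond N7-N5 again, in the ring that it closes. At 99% of the stretch of the path in which the bonds change the electronic energy at B3LYP-D3(BJ)/def2-SVP in the gas phase is 6.1 kcal/mol above the minimum at the reactant end of the path, with N7-N5 at 1.41 Å (bond order 1.12). The point at 99% of that stretch is not the path's end: its energy stands 4.9 kcal/mol above the minimum at the product end of the path. The calculation gives a 1.2 kcal/mol reaction energy in electronic energy between the minima at the two ends of the path at B3LYP-D3(BJ)/def2-SVP in the gas phase. B3LYP-D3(BJ)/def2-SVP puts this step's reaction energy too high: on the same geometries ωB97M-V/def2-TZVP gives -4.5 kcal/mol. In electronic energy the step is therefore downhill, not uphill.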